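In `COc1cccc(/[C:8](=[N:7]\C)[O:1][C:5](C)=O)c1>>COc1cccc([C:8]([N:7](C)[C:5](C)=O)=[O:1])c1`, the bond to be made is N7-C5 and the bond to be broken is O1-C5. As drawn, from left to right, this step is a Mumm rearrangement.

What does the reactant hold at C8? This carbon carries a benzene ring, a double bond to N7 and a single bond to O1. The ring bears a methoxy group in the meta position to C8. N7 has two neighbours as drawn: C8 and one methyl group. It carries no hydrogen.

What stands on the other side of O1? O1 is bonded to two carbons, C8 and C5. C5 is the carbonyl carbon of an acetyl group: it carries a methyl group and a doubly bonded oxygen. That oxygen has no label, and it stands on C5 in both structures.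

Where does the acetyl group go? O1 and N7 are both attached to C8, and the acetyl group passes from the one to the other. The reaction takes one molecule to one molecule, and the whole change lies within the atoms O1, C8, N7 and C5. The bonds from C8 to the benzene ring and from N7 to its methyl group appear on both sides as drawn.

What happens between C8 and its two neighbours? C8-O1 rises to a double bond. C8-N7 drops to a single bond.

What is new in the product? It is an imide. N7 bears three carbons: C8, C5 and the methyl carbon. O1 is a carbonyl oxygen on C8, and two carbonyl groups flank N7.

The geometries come from B3LYP-D3(BJ)/def2-SVP; the barriers, electronic energies in the gas phase, count from the reactant at its lowest located minimum. -1.8 kcal/mol: by so much this step's barrier moves from M06-2X/def2-TZVP, 20.9 kcal/mol, to ωB97M-V/def2-TZVP, 19.1 kcal/mol. The class's own record, 52 steps computed alike: a median move of -2.5 kcal/mol, eight of ten from -2.9 kcal/mol to -2.1 kcal/mol: this step lies over the upper end of that span. A next step of this class computed alike: its barrier at M06-2X/def2-TZVP plus the class's median, give or take 0.4 kcal/mol, is what to expect at ωB97M-V/def2-TZVP: it held in eight of ten or more of these steps. This step's own sum, 18.4 kcal/mol, misses its barrier at ωB97M-V/def2-TZVP by 0.7 kcal/mol: more than the allowance; with nothing added the two barriers lie 1.8 kcal/mol apart; this step is one of the 52 steps counted.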